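`C[C@:6]1(c2cc(F)cc(F)c2)[CH:8]=[CH:9][O:5]1`

Which bonds change in the step below, and what allowance belongs on its barrier and on that of a next step of its class?

C6 carries a methyl group and a phenyl ring with a fluorine atom at each meta position, and it is also bonded to the ring oxygen O5 and the ring carbon C8. C8 and C9 each bear one hydrogen, and O5 bears no substituent. The reaction as drawn is `C[C@:6]1(c2cc(F)cc(F)c2)[CH:8]=[CH:9][O:5]1>>C/[C:6](c1cc(F)cc(F)c1)=[CH:8]/[CH:9]=[O:5]`. As drawn, from left to right, this step is a four-electron ring opening of a 2H-oxete.

The reactant is a four-membered ring of O5, C6, C8 and C9. Single bonds link O5 to C6 and to C9, a single bond links C6 to C8, and a double bond joins C8 and C9. The ring oxygen is thus attached to one saturated carbon and to one alkene carbon. With four different groups on it, C6 is a stereocentre, and the reactant is drawn as one enantiomer.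

In this step O5-C6 breaks, and that is the one bond lost outright. Three bonds change their order: C8-C6 rises to a double bond, O5-C9 rises to a double bond, and C9-C8 drops to a single bond.

The product is an open chain with an aldehyde group at one end: C9 now bears its hydrogen and the doubly bonded O5, while C6 bears the methyl group and the fluorinated phenyl ring on the new double bond to C8. As drawn, the methyl group and C9 stand on opposite sides of that double bond, and the fluorinated phenyl ring stands on the same side as C9.

Barriers from the reactant at its lowest located minimum, in electronic energy, in the gas phase, on geometries optimised at B3LYP-D3(BJ)/def2-SVP. This step's barrier is 23.1 kcal/mol at B3LYP/def2-SVP and 22.3 kcal/mol at B3LYP-D3(BJ)/def2-SVP: it moves by -0.8 kcal/mol. Of its class 206 steps are computed alike: for them that move has a median of -0.5 kcal/mol, and eight of ten lie between -0.9 kcal/mol and 0.0 kcal/mol: this step lies inside that span. The class's median move, -0.5 kcal/mol, is small: what counts on a next step of this class computed alike is the allowance: the barrier at B3LYP/def2-SVP with the median added came within 0.5 kcal/mol of the barrier at B3LYP-D3(BJ)/def2-SVP in eight of ten or more of these steps. On this step itself 23.1 kcal/mol with the median added gives 22.6 kcal/mol, 0.3 kcal/mol from the 22.3 kcal/mol at B3LYP-D3(BJ)/def2-SVP: within that allowance; without the median added the miss is 0.8 kcal/mol; this step is one of the 206 steps counted.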